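Study notes on one step: `C(/c1sccc1)(C)=C1\C(=O)NC(N1[C:5](=[O:8])[O:3][C:2]([CH3:6])(C)C)=S>>C1(NC(=S)N(/C1=C(\c1cccs1)C)[C:5](=[O:3])[OH:8])=O.[C:2](=[CH2:6])(C)C`. At first sight the forecaster thought of one concerted cyclic elimination, with the carbonyl oxygen reaching back for a methyl hydrogen. Read left to right, the step is a loss of isobutene from a tert-butyl carbamate.

Reading the drawing: C5 carries the carbonyl oxygen O8, the alkyl oxygen O3 and a ring nitrogen. O3 links C5 to the tertiary carbon C2, and C6 is one of the three methyl carbons on C2. H6 sits on C6. The carbamate nitrogen belongs to a five-membered ring with a carbonyl group, a thiocarbonyl group and an exocyclic alkene that bears a thiophene. As drawn, O8-H6 forms, while O3-C2 and C6-H6 break. C5-O8 drops to a single bond, C5-O3 becomes a double bond, and C2-C6 becomes double.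

The forecaster expected a strongly asynchronous transition state. It reasoned that the carbon-oxygen bond would stretch well ahead of the proton transfer. The forecaster pictured a tight ion pair, with a cation-like tert-butyl fragment held against a carboxylate-like unit. The tertiary centre at C2 should stabilise that positive charge very well. The forecaster thought the lone pair of the nitrogen on C5 would be heavily delocalised into the thiohydantoin ring. That should make the carbamate unit a better leaving group, able to carry more negative charge. The forecaster judged the net effect to be a modest lowering of the barrier.

For the height, the forecaster assumed the enthalpy barrier of simple tert-butyl esters and carbamates as its reference. It reasoned that some should come off for the electron-poor nitrogen, and that a little more should come off for the entropy gained as the bond loosens. The forecaster concluded that the free energy barrier would lie below that reference. For the geometry, the forecaster expected O3-C2 to be very stretched at the transition state. It expected C6-H6 to be moderately elongated.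

Now the calculation. The origin of the coordinates and energies is OrbMol v2 (a neural network potential). The potential mimics ωB97M-V/def2-TZVPD. A small network taught on like steps at the potential's target DFT level adjusted the electronic energies and left the geometries unchanged. Values are gas-phase free energy (298 K and 1 atm, low modes treated after Grimme), measured from the minimum at the start of the path.

The step faces an activation barrier of 34.2 kcal/mol. The blind forecast of 32.0 kcal/mol for the barrier lay 2.2 kcal/mol too low. It also carries a 10.6 kcal/mol reaction energy between the minima at either end, with the products still together as one complex. The barrier is that of a single initial conformer.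

Next, the bonds. On the forming side, the computation shows O8-H6 measuring 1.44 Å at the saddle point and O8-H6 at 0.98 Å in the path's last minimum. GFN2-xTB yielded the bond orders, of Wiberg's kind. Around C5, the saddle point shows a C5-O8 bond order of 1.43 at the saddle and a C5-O3 bond order of 1.58. Between the two carbons of the new alkene it shows a C2-C6 bond order of 1.37. For the three bonds that form or break, the optimised structure shows an O8-H6 bond order of 0.25, an O3-C2 bond order of 0.12 and a C6-H6 bond order of 0.55.

On to the lengths of the breaking bonds. Compare O3-C2 at 1.48 Å at the path's start with an O3-C2 separation of 2.30 Å in the transition state. The forecast of 2.30 Å for O3-C2 came out right to the printed digit. That leaves the methyl hydrogen, with C6-H6 measuring 1.09 Å at the path's reactant end and C6-H6 at 1.24 Å at the saddle. The forecast of 1.28 Å for C6-H6 proved 0.04 Å too long. The thermal terms stem from the potential without the correction.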